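In `O[CH:2]=[CH2:1]` the hydroxyl group sits on C2, and C1 is a methylene end. In `N[CH:8](N)[CH:7](N)N` C7 and C8 are joined by a single bond, and each of them carries two amino groups and one hydrogen: H7 on C7, H8 on C8. The reaction as drawn is `O[CH:2]=[CH2:1].N[CH:8](N)[CH:7](N)N>>N[C:8](N)=[C:7](N)N.O[CH2:2][CH3:1]`.

Which bonds have to change? H7 passes from C7 to C2, and H8 passes from C8 to C1. So H7-C7 and H8-C8 break, while C2-H7 and C1-H8 form, all in the same step. C7-C8 rises to a double bond, and C2-C1 drops to a single bond.

Where does the geometry come from? The saddle point and the minima on both sides were optimised at B3LYP-D3(BJ)/def2-SVP, and every other level named here is a single point on those geometries. At the saddle point the reacting atoms form a ring of six atoms: C1, C2, H7, C7, C8 and H8.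

How high is the barrier at the level of the geometry, and what does the reaction release or cost? The level is B3LYP-D3(BJ)/def2-SVP in the gas phase and the energies are given in electronic energy, unless something else is named; a barrier is counted from the separated molecules. The calculation gives a barrier in electronic energy above the separated molecules at B3LYP-D3(BJ)/def2-SVP in the gas phase that comes to 43.0 kcal/mol. The step as a whole carries a reaction energy in electronic energy between the separate, relaxed molecules of the two sides at B3LYP-D3(BJ)/def2-SVP in the gas phase that comes to -8.7 kcal/mol.

A new question goes to B3LYP/def2-SVP: what are its two numbers? The saddle point stands at a barrier in electronic energy above the separated molecules at B3LYP/def2-SVP//B3LYP-D3(BJ)/def2-SVP in the gas phase that comes to 50.1 kcal/mol. For the step as a whole there is a reaction energy in electronic energy between the separate, relaxed molecules of the two sides at B3LYP/def2-SVP//B3LYP-D3(BJ)/def2-SVP in the gas phase that comes to -9.8 kcal/mol. Set against B3LYP-D3(BJ)/def2-SVP, B3LYP/def2-SVP//B3LYP-D3(BJ)/def2-SVP raises the barrier, counted from the separated molecules, by 7.1 kcal/mol, both in electronic energy in the gas phase.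

The next question goes to M06-2X/def2-TZVP: what are its two numbers? Here the saddle point has a barrier in electronic energy above the separated molecules at M06-2X/def2-TZVP//B3LYP-D3(BJ)/def2-SVP in the gas phase that comes to 57.1 kcal/mol. The two sides are joined by a reaction energy in electronic energy between the separate, relaxed molecules of the two sides at M06-2X/def2-TZVP//B3LYP-D3(BJ)/def2-SVP in the gas phase that comes to -6.4 kcal/mol. Set against B3LYP-D3(BJ)/def2-SVP, M06-2X/def2-TZVP//B3LYP-D3(BJ)/def2-SVP raises the barrier, counted from the separated molecules, by 14.1 kcal/mol, both in electronic energy in the gas phase.

And ωB97M-V/def2-TZVP, the remaining level? The saddle point comes out with a barrier in electronic energy above the separated molecules at ωB97M-V/def2-TZVP//B3LYP-D3(BJ)/def2-SVP in the gas phase that comes to 57.3 kcal/mol. For the step as a whole the calculation has a reaction energy in electronic energy between the separate, relaxed molecules of the two sides at ωB97M-V/def2-TZVP//B3LYP-D3(BJ)/def2-SVP in the gas phase that comes to -5.9 kcal/mol. Set against B3LYP-D3(BJ)/def2-SVP, ωB97M-V/def2-TZVP//B3LYP-D3(BJ)/def2-SVP raises the barrier, counted from the separated molecules, by 14.3 kcal/mol, both in electronic energy in the gas phase.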